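Notes on this ring closure. The forecaster had the structures, the bonds that change, the level, the medium and the question. It had no number from the calculation: no energy, no length, no charge.

The reaction: `COc1ccccc1[C+]([CH:1]=[CH2:8])[CH:7]=[CH2:3]>>COc1ccccc1C1=[CH:7][CH2:3][CH2:8][CH+:1]1`. The reactant `[CH2:8]=[CH:1][C+]([CH:7]=[CH2:3])c1ccccc1OC` has one cationic carbon, and that carbon carries two vinyl groups and a phenyl ring with a methoxy group in the ortho position. One vinyl group is C1 and C8, the other is C7 and C3. C1 and C7 each carry one hydrogen, while the end carbons C8 and C3 carry two each. The chain runs C8, C1, the cationic carbon, C7, C3. C8-C3 is the one new bond. C8-C1 drops to a single bond, and C7-C3 drops to a single bond. The product `COc1ccccc1C1=[CH:7][CH2:3][CH2:8][CH+:1]1` contains a ring of five carbons. In that ring the aryl-bearing carbon is double-bonded to C7, and the formal positive charge stands on C1.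

The forecaster pictured a thermal electrocyclic closure in which C8 and C3 swing together. It reasoned that the barrier would come from twisting the vinyl groups out of conjugation with the central cation and from bringing the ends to bonding distance. It argued that the methoxyphenyl ring on the central carbon would stabilise the open cation. It reasoned that the transition state would have to sacrifice part of that conjugation as the ends rotate. The forecaster concluded that the barrier should be raised on that account. It judged that the aryl group would slow the loss of reactant conjugation. The forecaster expected a central transition state. For the forming bond the forecaster guessed a length from closures of this type.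

Three items to check: the height of the climb, the forming length, the position of the saddle point on the path.

Now the calculation. What follows is electronic energy at ωB97M-V/def2-TZVP on geometries from B3LYP-D3(BJ)/def2-SVP in the gas phase wherever nothing else is named, with each barrier counted from the reactant at its lowest located minimum. How does the path run? The path has a single stage.

Next, what a continuum around the cation does to the climb. Going from the gas phase to a conductor-like polarizable continuum model of toluene at B3LYP-D3(BJ)/def2-SVP, in electronic energy, lowers the barrier, counted from the reactant at its lowest located minimum, by 1.8 kcal/mol. Going from the gas phase to the SMD (solvation model based on density) continuum model of toluene at B3LYP-D3(BJ)/def2-SVP, in electronic energy, lowers the barrier, counted from the reactant at its lowest located minimum, by 2.4 kcal/mol. Then the second solvent. Going from the gas phase to a conductor-like polarizable continuum model of acetonitrile at B3LYP-D3(BJ)/def2-SVP, in electronic energy, lowers the barrier, counted from the reactant at its lowest located minimum, by 3.4 kcal/mol. Going from the gas phase to the SMD (solvation model based on density) continuum model of acetonitrile at B3LYP-D3(BJ)/def2-SVP, in electronic energy, lowers the barrier, counted from the reactant at its lowest located minimum, by 4.6 kcal/mol.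

Now the height itself, level by level. On the geometries optimised at B3LYP-D3(BJ)/def2-SVP, the saddle point's and those of the minima on both sides, the barrier in electronic energy above the reactant at its lowest located minimum in the gas phase comes to 14.2 kcal/mol at B3LYP-D3(BJ)/def2-SVP, 14.1 kcal/mol at B3LYP-D3(BJ)/6-31G(d), 12.6 kcal/mol at M06-2X/def2-TZVP, 12.9 kcal/mol at ωB97X-D/6-311+G(d,p) and 11.8 kcal/mol at ωB97M-V/def2-TZVP. The blind forecast of 22.0 kcal/mol for the barrier in electronic energy above the reactant at its lowest located minimum at ωB97M-V/def2-TZVP//B3LYP-D3(BJ)/def2-SVP in the gas phase came out 10.2 kcal/mol too high.

Then the step as a whole. Across it, the calculation arrives at a reaction energy in electronic energy between the separate, relaxed molecules of the two sides at ωB97M-V/def2-TZVP//B3LYP-D3(BJ)/def2-SVP in the gas phase that comes to -13.4 kcal/mol.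

On to the bonds. By bond order is meant the Wiberg bond order in the IAO basis, by charge the IAO charge, at B3LYP-D3(BJ)/def2-SVP. Where does the new bond end up? The optimised product has C8-C3 measuring 1.53 Å at the product end of the path. And at the top of the climb? The saddle point has C8-C3 measuring 2.11 Å at the transition state. The forecast of 2.15 Å for C8-C3 came out 0.04 Å too long, which counts as a hit.

What do the two end carbons do with their charge? The calculation pairs C8 with a charge of -0.18 e at the reactant end of the path with C8 with a charge of -0.19 e at the transition state. The other end carbon shows C3 with a charge of -0.18 e at the reactant end of the path and C3 with a charge of -0.19 e at the transition state.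

Last item: how far has each changing bond come at the saddle point? The optimised structure carries a C8-C3 bond order of 0.43, a C8-C1 bond order of 1.45 and a C7-C3 bond order of 1.44. C8-C3 has made 41% of its change in bond order. The blind forecast that the transition state would be central holds: this is a central transition state.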